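The forecaster thought at once of a methyl group that would hop from a vinylic carbon to the nitrogen nearby. The structures as drawn say this much. The reactant `[CH3:1]/[C:9](O)=C(/O)[N:2](C)C` is neutral: a double bond whose two carbons each bear a hydroxyl group, one of them also carrying the methyl group C1, the other the dimethylamino nitrogen N2. In the product `C[N+:2](C)([CH3:1])/C(O)=[C-:9]/O` the nitrogen has three methyl groups and a formal positive charge, and C9 has a formal negative charge. C1-C9 breaks and C1-N2 forms, and the reacting atoms make a ring of four atoms at the transition state.

How would the product compare with the reactant? The forecaster reasoned that nothing in the product would steady the negative charge on C9. The hydroxyl group on C9 was thought to be a poor home for that charge, and the positive nitrogen was expected to give only electrostatic relief. The forecaster concluded that the step should cost a great deal of energy.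

Where on the path would the transition state sit? The forecaster inferred from the costly product that the transition state should be late.

How long would the two changing bonds be there? The forecaster pictured the migrating methyl group shared between C9 and N2, and it reasoned that both bonds would be stretched beyond ordinary single bonds. For a late transition state it expected the breaking bond to be the longer of the two.

How high would the barrier be? The forecaster argued that the nitrogen lone pair would have to turn toward the incoming methyl group, which should cost conjugation with the double bond. It reasoned that this cost would come on top of the reaction energy and of the price of a methyl transfer with no relief of charge. The hydroxyl groups were expected to give no help.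

Now the calculation, geometry to begin with. According to it, the path runs in one stage. The bond to be broken starts with C1-C9 measuring 1.49 Å at the reactant end of the path, and the new bond ends with C1-N2 measuring 1.50 Å at the product end of the path. At the saddle point the calculation gives lengths of 2.04 Å for C1-N2 and 2.36 Å for C1-C9 at the transition state.

How far have the bonds changed at that point? A convention is needed here: bond orders are Wiberg bond orders in the IAO basis and charges are IAO charges, at B3LYP-D3(BJ)/def2-SVP. The calculation gives a C1-N2 bond order of 0.44 at the transition state and a C1-C9 bond order of 0.44. In terms of progress, C1-N2 stands at 46% of its change in bond order, and C1-C9 stands at 59% of its change in bond order. By the calculation, the two forming and breaking bonds have made 53% of their change in bond order on average, with a synchronicity of 0.88 at the transition state.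

Where does the charge go? On the carbon that gives up the methyl group the calculation finds a charge of 0.19 e on C9 at the reactant end of the path and a charge of -0.09 e on C9 at the transition state. The nitrogen goes from a charge of -0.23 e on N2 at the reactant end of the path to a charge of -0.06 e on N2 at the transition state.

What does all this cost? For the energies, unless something else is named, an energy here is an electronic energy at ωB97M-V/def2-TZVP on geometries from B3LYP-D3(BJ)/def2-SVP in the gas phase, and a barrier is counted from the minimum at the reactant end of the path. The calculation gives a reaction energy of 71.6 kcal/mol in electronic energy between the minima at the two ends of the path at ωB97M-V/def2-TZVP//B3LYP-D3(BJ)/def2-SVP in the gas phase. For the climb to the saddle point it gives a 111.8 kcal/mol barrier in electronic energy above the minimum at the reactant end of the path at ωB97M-V/def2-TZVP//B3LYP-D3(BJ)/def2-SVP in the gas phase.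

The verdicts come item by item. On the place of the transition state: the blind forecast that the transition state would be late does not hold: this is a central transition state. On the forming bond: the blind forecast of 2.00 Å for C1-N2 at the transition state came out 0.04 Å too short, which counts as a hit. On the breaking bond: the forecast of 2.15 Å for C1-C9 came out 0.21 Å too short. On the barrier: the blind forecast of 70.0 kcal/mol for the barrier in electronic energy above the minimum at the reactant end of the path at ωB97M-V/def2-TZVP//B3LYP-D3(BJ)/def2-SVP in the gas phase came out 41.8 kcal/mol too low.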